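`[H]/N=[C:4](\[O:6][C:8](=C)C)[NH2:2]`

The forecaster pictured a four-atom ring built from N2, C4, O6 and C8. What does the drawing itself settle? The reactant `[H]/N=[C:4](/[NH2:2])[O:6][C:8](=C)C` has C4 bonded to the amino nitrogen N2, to an imine nitrogen and to O6, and O6 links C4 to C8, a carbon that carries a methyl group and a methylene end. The products are `C=[C:8](C)[NH2:2]` and `N=[C:4]=[O:6]`. C8-N2 forms, C8-O6 and C4-N2 break, and C4-O6 rises to a double bond. What all of this costs stands nowhere in the drawing, so the reasoning has to start from the ring.

The forecaster reasoned that overlap around so small a ring would be poor and that the barrier should be high. It reasoned that the oxygen-bearing C8 would still offer the nitrogen a natural site of attack, and that the imine nitrogen on C4 should push electron density toward the leaving amino group. The forecaster concluded that the barrier should stay high despite these aids. For the geometry, the forecaster expected C4-N2 to stretch from a normal single bond. The forecaster expected C8-O6 to stretch further still, since C8 would also be receiving the nitrogen. The forecaster judged that the transition state should sit near the middle of the path.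

What has to be fixed before any energy can be trusted? The terms of comparison: barriers are counted from the minimum at the reactant end of the path; unless something else is named they are given in electronic energy, in the gas phase, at ωB97M-V/def2-TZVP//B3LYP-D3(BJ)/def2-SVP. How do the two ends of the path compare? The calculation gives a reaction energy of -4.0 kcal/mol in electronic energy between the minima at the two ends of the path at ωB97M-V/def2-TZVP//B3LYP-D3(BJ)/def2-SVP in the gas phase. And what lies between them? The climb comes out as a 57.4 kcal/mol barrier in electronic energy above the minimum at the reactant end of the path at ωB97M-V/def2-TZVP//B3LYP-D3(BJ)/def2-SVP in the gas phase. The blind forecast of 42.0 kcal/mol for the barrier in electronic energy above the minimum at the reactant end of the path at ωB97M-V/def2-TZVP//B3LYP-D3(BJ)/def2-SVP in the gas phase came out 15.4 kcal/mol too low.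

Which distances go with that climb? How far does the breaking carbon-oxygen bond stretch? The calculation traces C8-O6 at 1.39 Å at the reactant end of the path and C8-O6 at 1.82 Å at the transition state. The forecast of 1.95 Å for C8-O6 came out 0.13 Å too long, which counts as a hit. And the bond that N2 leaves? The optimised structures show C4-N2 at 1.38 Å at the reactant end of the path and C4-N2 at 1.47 Å at the transition state. The forecast of 1.85 Å for C4-N2 came out 0.38 Å too long. What of the new bond on the far side of the ring? The new link shows C8-N2 at 1.83 Å and C8-N2 at 1.39 Å at the product end of the path.

Lengths alone leave open how much bonding remains, and a further convention is needed for that: charges are IAO charges and bond orders are Wiberg bond orders in the IAO basis, at B3LYP-D3(BJ)/def2-SVP. What bonding does the ring hold at its highest point? The calculation finds a bond order of 0.54 for C8-N2 at the transition state, a bond order of 0.47 for C8-O6 and a bond order of 0.89 for C4-N2. The fourth ring bond carries a bond order of 1.24 for C4-O6. Has charge moved as well? For the oxygen the computed values are -0.34 e on O6 at the reactant end of the path and -0.46 e on O6 at the transition state. The amino nitrogen carries -0.51 e on N2 at the reactant end of the path and -0.36 e on N2 at the transition state.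

How far has each bond come? C8-O6 has made 51% of its change in bond order, and C8-N2 has made 47% of its change in bond order. C4-N2 has made 22% of its change in bond order. On average the three forming and breaking bonds stand at 40% of their change in bond order. Does the path break into parts? Along the path the bonds change in one stage. What is the sequence of the breaking bonds? Along the path C8-O6 changes before C4-N2. Where, then, does the saddle point stand? The blind forecast that the transition state would be central holds: the saddle point is central.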